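The drawing comes first: `CC(C)c1ccc(/[C:2](=[N:6]\C)[N:7]=[N+:8]=[N-:1])cc1>>CC(C)c1ccc(-[c:2]2[n:6](C)[n:1][n:8][n:7]2)cc1`. On the left, C2 carries an aryl ring that bears an isopropyl group. C2 also has a double bond to N6, and N6 bears a methyl group. The third substituent on C2 is the azide chain N7, N8, N1, with N1 at its free end. On the right, N6 is bonded to N1. The product holds a five-membered ring of one carbon and four nitrogens. What must change to get there? One new bond is needed: N6-N1 forms.

As drawn, from left to right, this step is an azide-tetrazole ring closure.

What should this closure cost? The forecaster pictured a concerted closure, with N1 bending toward the lone pair on N6. The forecaster judged that bending of the azide chain to be the main cost of the barrier. And what should it release? The forecaster reasoned that the new aromatic ring and the new nitrogen-nitrogen single bond should outweigh the lost cumulated bonding of the azide. The step should then run downhill in electronic energy.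

A sceptic wants numbers for both, and must first ask what a quoted barrier refers to. Here, energies are given in electronic energy at ωB97M-V/def2-TZVP//B3LYP-D3(BJ)/def2-SVP in the gas phase, unless something else is named, and a barrier is counted from the reactant at its lowest located minimum. How high is the climb on those terms? The calculation gives a barrier of 13.8 kcal/mol in electronic energy above the reactant at its lowest located minimum at ωB97M-V/def2-TZVP//B3LYP-D3(BJ)/def2-SVP in the gas phase. The blind forecast of 19.0 kcal/mol for the barrier in electronic energy above the reactant at its lowest located minimum at ωB97M-V/def2-TZVP//B3LYP-D3(BJ)/def2-SVP in the gas phase was 5.2 kcal/mol too high.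

Is that figure tied to one method? On the geometries optimised at B3LYP-D3(BJ)/def2-SVP, the saddle point's and those of the minima on both sides, the barrier in electronic energy above the reactant at its lowest located minimum in the gas phase comes to 13.0 kcal/mol at B3LYP-D3(BJ)/def2-SVP, 13.7 kcal/mol at B3LYP-D3(BJ)/def2-TZVP, 13.8 kcal/mol at PBE0-D3(BJ)/def2-TZVP, 14.2 kcal/mol at ωB97X-D/6-311+G(d,p) and 13.8 kcal/mol at ωB97M-V/def2-TZVP. What does each change do against the level that made the geometries? The same functional with another basis set comes first: set against B3LYP-D3(BJ)/def2-SVP, B3LYP-D3(BJ)/def2-TZVP//B3LYP-D3(BJ)/def2-SVP moves the barrier, counted from the reactant at its lowest located minimum, by 0.7 kcal/mol, which counts as about the same, both in electronic energy in the gas phase. A change of functional is the second case, and set against B3LYP-D3(BJ)/def2-SVP, PBE0-D3(BJ)/def2-TZVP//B3LYP-D3(BJ)/def2-SVP moves the barrier, counted from the reactant at its lowest located minimum, by 0.8 kcal/mol, which counts as about the same, both in electronic energy in the gas phase. For the third case, set against B3LYP-D3(BJ)/def2-SVP, ωB97X-D/6-311+G(d,p)//B3LYP-D3(BJ)/def2-SVP raises the barrier, counted from the reactant at its lowest located minimum, by 1.2 kcal/mol, both in electronic energy in the gas phase.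

Where does the step lead? The path ends with a reaction energy in electronic energy between the minima at the two ends of the path at ωB97M-V/def2-TZVP//B3LYP-D3(BJ)/def2-SVP in the gas phase that comes to -23.6 kcal/mol. The calculation also has a reaction energy in electronic energy between the minima at the two ends of the path at B3LYP-D3(BJ)/def2-SVP in the gas phase that comes to -18.2 kcal/mol. The step carries a reaction energy in electronic energy between the separate, relaxed molecules of the two sides at ωB97M-V/def2-TZVP//B3LYP-D3(BJ)/def2-SVP in the gas phase that comes to -23.6 kcal/mol. The blind forecast of -20.0 kcal/mol for the reaction energy in electronic energy between the separate, relaxed molecules of the two sides at ωB97M-V/def2-TZVP//B3LYP-D3(BJ)/def2-SVP in the gas phase was 3.6 kcal/mol too high.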